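I start from the drawing and take it atom by atom. `[CH:8]#[N+:4][NH-:6].Cc1ccc([C:7]#[C:2]C)cc1>>Cc1ccc(-[c:7]2[nH:6][n:4][cH:8][c:2]2C)cc1` The left partner first. C8 carries one hydrogen and nothing else besides its triple bond to N4. N4 bears the formal plus charge. N6 stands next to it, bears the formal minus charge and carries one hydrogen. That gives me a chain of three heavy atoms, with C8 and N6 at its ends. Now the alkyne. C7 and C2 are joined by the triple bond. C7 carries the tolyl ring. C2 carries a methyl group. Each of these two carbons has just that one group.

The right side shows a five-membered ring with two neighbouring nitrogens. I walk round it: C7, N6, N4, C8, C2, and back to C7. The walk tells me which end goes where. The carbon with the tolyl ring is bonded to N6, and the carbon with the methyl group is bonded to C8. The hydrogens stay on N6 and C8. So two bonds must form: C8-C2 and N6-C7. C8-N4 is a triple bond on the left and a ring bond on the right. C2-C7 is drawn the same way.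

As drawn, from left to right, this step is a 1,3-dipolar cycloaddition of a nitrile imine to an alkyne.

The two new bonds are C8-C2 and N6-C7. The rest I take from the calculation. I fix my terms now: here the level is B3LYP-D3(BJ)/def2-SVP in the gas phase, energies are told in electronic energy and a barrier is measured from the complex of the two partners, save where something else is named. Also, by bond order is meant the Wiberg bond order in the IAO basis. Three matters stay open for me: the height, the place and the progress of the bonds.

How high is the barrier? The calculation finds a barrier of 14.9 kcal/mol in electronic energy above the complex of the two partners at B3LYP-D3(BJ)/def2-SVP in the gas phase. Beside it stands a barrier of 15.9 kcal/mol in electronic energy above the complex of the two partners at ωB97M-V/def2-TZVP//B3LYP-D3(BJ)/def2-SVP in the gas phase.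

Where does the transition state lie? The transition state lies at 19% of the stretch of the path in which the bonds change.

How far have the two forming bonds come there? Early or late is judged here by the bond orders: on average the two forming bonds have come 16% of their way at the transition state (early under 40%, late over 60%), which makes it early; the place on the way, in per cent of the stretch, is a second measure.

The path runs in one stage.

I keep my eye on C8-C2 and N6-C7 as I go on along the path. 51% into the stretch of the path in which the bonds change, the electronic energy at B3LYP-D3(BJ)/def2-SVP in the gas phase stands at 7.4 kcal/mol below the complex of the two partners; C8-C2 is 1.82 Å long (bond order 0.79), N6-C7 is 2.18 Å long (0.55).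

Again I look at C8 and C2, then at N6 and C7. 97% into that stretch the energy stands at -80.6 kcal/mol; C8-C2 is 1.44 Å long (bond order 1.25), N6-C7 is 1.49 Å long (1.13).

At 97% of that stretch the path is not yet at its end: the energy there lies 19.2 kcal/mol above the minimum at the product end of the path. The step has a reaction energy of -99.8 kcal/mol in electronic energy between the minima at the two ends of the path at B3LYP-D3(BJ)/def2-SVP in the gas phase.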